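`c1ccc([N+:3](=[CH2:6])[O-:1])cc1.CC(=O)[C:8](C)=[CH2:2]`

Start with what is drawn. N3 bears the phenyl ring and the formal positive charge, with a double bond to the methylene carbon C6 and a single bond to O1, which has the formal negative charge. On the other partner, C8 bears a methyl group and an acetyl group, and C2 is the bare methylene end of the double bond C2-C8.

The whole step: `c1ccc([N+:3](=[CH2:6])[O-:1])cc1.CC(=O)[C:8](C)=[CH2:2]>>CC(=O)[C@@:8]1(C)[O:1][N:3](c2ccccc2)[CH2:6][CH2:2]1`.

The step drawn here, read from left to right, is a 1,3-dipolar cycloaddition of a nitrone to an alkene.

Two bonds form: C6-C2 forms and O1-C8 forms. C6-N3 drops to a single bond, and C2-C8 drops to a single bond. The product as drawn holds a five-membered ring, and C8 ends up as a quaternary centre.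

How high is the climb, and how much comes back? The forecaster reasoned that conjugation with the phenyl and acetyl groups would raise the cost of bending both partners. It reasoned that the methyl group on C8 would resist the new bond to O1. The forecaster expected the acetyl group to help by lowering the alkene orbital energy. The forecaster reasoned that trading two pi bonds for two sigma bonds would be strongly favourable. It expected lost conjugation and the weak nitrogen-oxygen bond to take part of that back, along with the new quaternary centre.

Now for the energies. Unless something else is named, an energy here is an electronic energy at ωB97M-V/def2-TZVP on geometries from B3LYP-D3(BJ)/def2-SVP in the gas phase and a barrier is counted from the separated molecules.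

The calculation gives a barrier that comes to 5.2 kcal/mol in electronic energy above the separated molecules at ωB97M-V/def2-TZVP//B3LYP-D3(BJ)/def2-SVP in the gas phase.

On the barrier: the blind forecast of 15.0 kcal/mol for the barrier in electronic energy above the separated molecules at ωB97M-V/def2-TZVP//B3LYP-D3(BJ)/def2-SVP in the gas phase turned out 9.8 kcal/mol too high.

Next, go through the kinds of energy, one at a time. Zero-point energy gives a barrier that comes to 6.7 kcal/mol in electronic energy with zero-point energy above the separated molecules at ωB97M-V/def2-TZVP//B3LYP-D3(BJ)/def2-SVP in the gas phase.

The enthalpy of activation is the enthalpy difference between the saddle point and the starting molecules: electronic energy plus zero-point energy, thermal energy and the pressure-volume term. In enthalpy there is a barrier that comes to 6.1 kcal/mol in enthalpy above the separated molecules at ωB97M-V/def2-TZVP//B3LYP-D3(BJ)/def2-SVP in the gas phase.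

Free energy comes next, with a barrier that comes to 19.9 kcal/mol in free energy (harmonic, 1 atm) above the separated molecules at ωB97M-V/def2-TZVP//B3LYP-D3(BJ)/def2-SVP in the gas phase. Treating the low modes after Grimme leaves a barrier that comes to 20.7 kcal/mol in free energy (low modes after Grimme, 1 atm) above the separated molecules at ωB97M-V/def2-TZVP//B3LYP-D3(BJ)/def2-SVP in the gas phase.

Changing the standard state gives a barrier that comes to 18.0 kcal/mol in free energy (harmonic, 1 M) above the separated molecules at ωB97M-V/def2-TZVP//B3LYP-D3(BJ)/def2-SVP in the gas phase. With both changes in place there is a barrier that comes to 18.8 kcal/mol in free energy (low modes after Grimme, 1 M) above the separated molecules at ωB97M-V/def2-TZVP//B3LYP-D3(BJ)/def2-SVP in the gas phase.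

Up to here, every count began at the separated molecules. The other starting point is the complex of the two partners. From there the path has a barrier that comes to 12.6 kcal/mol in electronic energy above the complex of the two partners at ωB97M-V/def2-TZVP//B3LYP-D3(BJ)/def2-SVP in the gas phase. The same start in free energy has a barrier that comes to 15.4 kcal/mol in free energy (harmonic, 1 atm) above the complex of the two partners at ωB97M-V/def2-TZVP//B3LYP-D3(BJ)/def2-SVP in the gas phase.

Last, where the step leads. The step carries a -31.6 kcal/mol reaction energy in electronic energy between the minima at the two ends of the path at ωB97M-V/def2-TZVP//B3LYP-D3(BJ)/def2-SVP in the gas phase. The same path shows a -26.2 kcal/mol reaction energy in electronic energy between the minima at the two ends of the path at B3LYP-D3(BJ)/def2-SVP in the gas phase. The two sides show a -39.2 kcal/mol reaction energy in electronic energy between the separate, relaxed molecules of the two sides at ωB97M-V/def2-TZVP//B3LYP-D3(BJ)/def2-SVP in the gas phase.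

The blind forecast of -24.0 kcal/mol for the reaction energy in electronic energy between the separate, relaxed molecules of the two sides at ωB97M-V/def2-TZVP//B3LYP-D3(BJ)/def2-SVP in the gas phase turned out 15.2 kcal/mol too high.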